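What has to be made and broken in `Brc1ccc([CH2:2][CH2:1][O:4][CH:5]=[O:6])cc1>>[OH:6][CH:5]=[O:4].Brc1ccc([CH:2]=[CH2:1])cc1`, and how far does its barrier depend on the way it is computed?

The step drawn here, read from left to right, is an ester pyrolysis (syn elimination of an acid from a carboxylic or carbonic ester).

One bond has to form, H2-O6, and two have to break, H2-C2 and C1-O4. To see where these lie, walk through the reactant, `[O:6]=[CH:5][O:4][CH2:1][CH2:2]c1ccc(Br)cc1`, which is a formate ester. Its benzene ring bears a bromine atom and, para to it, a two-carbon chain. C2 is the chain carbon joined to the ring, and it bears H2 and one further hydrogen. C1 is the next carbon, a methylene end bonded to C2 and to the ester oxygen O4. O4 links C1 to C5, the formyl carbon, which bears one hydrogen of its own and the carbonyl oxygen O6. So H2 starts on C2, and its new partner O6 stands at the other end of the ester group.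

Three further bonds change their order. C2-C1 rises to a double bond, O4-C5 rises to a double bond, and C5-O6 drops to a single bond. At the saddle point the reacting atoms H2, C2, C1, O4, C5 and O6 form a ring of six atoms. The bromine and the benzene ring stand outside that ring, and none of their bonds is on the list of changes. The products are formic acid, `[O:4]=[CH:5][OH:6]`, whose O6 now bears the former H2, and para-bromostyrene, `[CH2:1]=[CH:2]c1ccc(Br)cc1`, whose new vinyl group is made of C2 and C1.

Geometries from B3LYP-D3(BJ)/def2-SVP; on them electronic energies in the gas phase, barriers from the reactant at its lowest located minimum. This step's barrier is 45.8 kcal/mol at B3LYP-D3(BJ)/def2-SVP and 45.6 kcal/mol at B3LYP-D3(BJ)/def2-TZVP: it moves by -0.2 kcal/mol. In its class, 151 steps computed alike, the same change comes to -1.1 kcal/mol in the median and to between -1.7 kcal/mol and 0.0 kcal/mol in eight of ten: this step lies inside that span. The barrier at B3LYP-D3(BJ)/def2-SVP with the class's median added came within 1.1 kcal/mol of the barrier at B3LYP-D3(BJ)/def2-TZVP in eight of ten or more of these steps: allow for as much on a next step of the class. For this step the sum is 44.7 kcal/mol and the barrier at B3LYP-D3(BJ)/def2-TZVP 45.6 kcal/mol: 0.9 kcal/mol apart, within the allowance; taken as it is, the barrier at B3LYP-D3(BJ)/def2-SVP misses that at B3LYP-D3(BJ)/def2-TZVP by 0.2 kcal/mol; this step is itself among the 151 steps counted.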